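In `O=C(C(F)(F)F)[C:6]#[N+:2][S-:3].[CH2:7]=[O:9]>>O=C(C(F)(F)F)[C:6]1=[N:2][S:3][CH2:7][O:9]1` the bonds to be made are C6-O9 and S3-C7, and the bonds that change their order are C6-N2 and O9-C7. The step drawn here, read from left to right, is a 1,3-dipolar cycloaddition of a nitrile sulfide to a carbonyl group. The nitrile sulfide `O=C([C:6]#[N+:2][S-:3])C(F)(F)F` holds an open chain of three reacting atoms, C6, N2 and S3. C6 is joined to N2 by a triple bond, and N2 is joined to S3 by a single bond. As drawn, N2 bears a formal positive charge and S3 a formal negative charge. C6 carries one substituent, a trifluoroacetyl group: an unlabelled ketone carbon, double-bonded to its own oxygen atom and bearing a trifluoromethyl group with three fluorine atoms. S3 carries no substituent. The partner `[CH2:7]=[O:9]` is formaldehyde: C7 bears two hydrogen atoms and a double bond to O9. Neither molecule contains a ring. The two ends of the three-atom chain, C6 and S3, are the atoms that take up the carbonyl group of formaldehyde. O9 is the atom that bonds to C6, and C7 is the atom that bonds to S3. N2 acquires no new partner and remains bonded to C6 and S3. No bond breaks outright in the step as drawn: O9-C7 drops to a single bond, and C6-N2 is a double bond in the product. The trifluoroacetyl group takes no part in these changes. The product `O=C([C:6]1=[N:2][S:3][CH2:7][O:9]1)C(F)(F)F` contains a new five-membered ring of C6, N2, S3, C7 and O9, closed by the new bonds C6-O9 and S3-C7; C6 now bears N2, O9 and the trifluoroacetyl group, C7 is a methylene carbon between S3 and O9, and the formal charges are gone. Both barriers count from the separated molecules, at B3LYP-D3(BJ)/def2-SVP in the gas phase, with geometries and harmonic frequencies of that level; in this class two molecules meet at the saddle point. Zero-point energy is what a molecule's vibrations keep at absolute zero; a barrier takes in its change from starting point to saddle point. 2.0 kcal/mol in electronic energy, 3.8 kcal/mol with zero-point energy: a correction of +1.8 kcal/mol. In the 42 reactions counted for this class the median correction is +1.2 kcal/mol, four in five from +0.9 kcal/mol to +1.8 kcal/mol. A margin of 0.6 kcal/mol around the electronic barrier plus 1.2 kcal/mol took in at least four in five of these reactions: keep it for a further reaction. This reaction's own sum, 3.2 kcal/mol, misses the computed 3.8 kcal/mol by 0.6 kcal/mol: inside the margin.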